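How high is the barrier of the step `O=C(N(C[CH:3]=[CH2:8])c1c(O)cc(O)c(Cl)[c:7]1)C1(c2ccc3ccccc3c2)CCC1>>O=C(N1C[CH:3][CH2:8][c:7]2c(Cl)c(O)cc(O)c21)C1(c2ccc3ccccc3c2)CCC1`?

Read left to right, the step is a six-membered ring closure by an aryl radical onto an allyl group.

The structures frame the question. In the reactant, C7 is the ring carbon that carries the unpaired electron, and it stands between the carbon bearing chlorine and the carbon bearing nitrogen. That nitrogen holds the allyl group, in which C3 is double-bonded to the terminal carbon C8, and also the amide carbonyl, whose other side is a cyclobutane ring carrying a naphthyl group. The benzene ring has two hydroxyl groups as well, one of them next to the nitrogen-bearing carbon. Across the arrow, C8-C7 forms, and C8-C3 turns into a single bond. In the product the unpaired electron sits on C3. A new six-membered ring is fused to the benzene ring there.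

Two questions about geometry are open. How close are C8 and C7 in the transition state? And how far has C8-C3 stretched there from its length in the reactant? The reactant has a C8-C3 distance of 1.32 Å in the path's first minimum. The computed saddle point has C8-C7 of length 2.36 Å in the transition state and a C8-C3 distance of 1.34 Å at the saddle. The product has C8-C7 of length 1.51 Å at the end of the path and a C8-C3 distance of 1.49 Å at the product end.

What does the step cost, and where does it finish? For the energies, the scale is gas-phase free energy (298 K, 1 atm, low modes treated after Grimme), from the path's first minimum. A neural network potential named OrbMol v2 gave geometries and energies. For this step the calculation gives a barrier of 4.6 kcal/mol. The step closes with a -37.7 kcal/mol reaction energy, between the minima at either end. The barrier belongs to one starting conformer. The potential was built to copy ωB97M-V/def2-TZVPD.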